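I start with what is drawn. The dipole is `[O-:8][N+:1]#[C:9]Cl`: a chlorine on C9, then N1, then O8 with the negative formal charge. The partner is `COC(=O)[C:4]1=[CH:6]C(=O)C=CC1=O`, a six-membered ring with two ring carbonyl groups. Its C4 carries the methyl ester group and sits next to one ring carbonyl. Its C6 carries a hydrogen and sits next to the other ring carbonyl. C9-C4 forms. O8-C6 forms. In the drawn product `COC(=O)[C@@:4]12C(=O)C=CC(=O)[C@@H:6]1[O:8][N:1]=[C:9]2Cl`, C4-C6 drops to a single bond and N1-C9 drops to a double bond. The new ring is fused to the old one, and C4 ends up with four carbon neighbours.

How high is the climb, judged from the drawing alone? The forecaster reasoned that the two ring carbonyls and the ester all pull on the C4-C6 double bond. It reasoned that this should let the dipole interact well, so the barrier should be small for a cycloaddition. The fully substituted C4 was expected to add some cost. For the reaction energy, the forecaster argued that two new sigma bonds with nothing cut should release a lot. It thought that lost conjugation and the fused ring would take some of that back.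

Now I need numbers, and a convention for them: the level is ωB97M-V/def2-TZVP//B3LYP-D3(BJ)/def2-SVP in the gas phase and the energies are given in electronic energy, unless something else is named; a barrier is counted from the separated molecules. The saddle point, a ring of five reacting atoms, stands at a barrier of 5.4 kcal/mol in electronic energy above the separated molecules at ωB97M-V/def2-TZVP//B3LYP-D3(BJ)/def2-SVP in the gas phase. On that height: the blind forecast of 9.0 kcal/mol for the barrier in electronic energy above the separated molecules at ωB97M-V/def2-TZVP//B3LYP-D3(BJ)/def2-SVP in the gas phase came out 3.6 kcal/mol too high. For the product side I get a reaction energy of -51.1 kcal/mol in electronic energy between the separate, relaxed molecules of the two sides at ωB97M-V/def2-TZVP//B3LYP-D3(BJ)/def2-SVP in the gas phase. The blind forecast of -33.0 kcal/mol for the reaction energy in electronic energy between the separate, relaxed molecules of the two sides at ωB97M-V/def2-TZVP//B3LYP-D3(BJ)/def2-SVP in the gas phase came out 18.1 kcal/mol too high.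

That is one meaning of the barrier. I walk through the others. Zero-point energy comes next: going from electronic energy to electronic energy with zero-point energy at B3LYP-D3(BJ)/def2-SVP in the gas phase moves the barrier, counted from the separated molecules, by 0.7 kcal/mol, which counts as about the same. Then the thermal terms: going from electronic energy to enthalpy at B3LYP-D3(BJ)/def2-SVP in the gas phase moves the barrier, counted from the separated molecules, by 0.2 kcal/mol, which counts as about the same.

The free energy of activation is the free energy of the saddle point minus that of the starting molecules, the quantity that enters a rate expression.

Here the count changes: going from electronic energy to free energy (harmonic, 1 atm) at B3LYP-D3(BJ)/def2-SVP in the gas phase raises the barrier, counted from the separated molecules, by 14.7 kcal/mol. As a barrier, that step lands on a barrier of 20.1 kcal/mol in free energy (harmonic, 1 atm) above the separated molecules at ωB97M-V/def2-TZVP//B3LYP-D3(BJ)/def2-SVP in the gas phase. I change how the low modes are treated and find a barrier of 19.4 kcal/mol in free energy (low modes after Grimme, 1 atm) above the separated molecules at ωB97M-V/def2-TZVP//B3LYP-D3(BJ)/def2-SVP in the gas phase. Finally I change the standard state as well, and the same saddle point reads as a barrier of 17.5 kcal/mol in free energy (low modes after Grimme, 1 M) above the separated molecules at ωB97M-V/def2-TZVP//B3LYP-D3(BJ)/def2-SVP in the gas phase.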